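On seeing the two structures, the forecaster thought of a cycloaddition in which both new bonds would close in a single passage over one saddle point. The two molecules are `C[C:6](C)=[N+:8]=[N-:5]` and `[CH2:9]=[C:3](C)OC`, and the product `CO[C@@:3]1(C)[CH2:9][C:6](C)(C)[N:8]=[N:5]1` is a five-membered ring that holds a nitrogen-nitrogen double bond. As drawn, C6-C9 forms and N5-C3 forms, and nothing breaks outright. The labelled reaction is `C[C:6](C)=[N+:8]=[N-:5].CO[C:3](C)=[CH2:9]>>CO[C@:3]1(C)[N:5]=[N:8][C:6](C)(C)[CH2:9]1`.

The forecaster reasoned that the diazo carbon would be the nucleophilic end of its molecule. It reasoned further that the methoxy group should make the alkene electron rich as well. The forecaster concluded that the two molecules would be electronically mismatched, and that the barrier should therefore stand above that of a plain unsubstituted pair. For the geometry, the forecaster argued that the unsubstituted methylene carbon would carry the larger coefficient in the empty orbital of the alkene (a mistake, since in an enol ether that carbon has the larger coefficient in the HOMO, not the LUMO) and would be open to approach. The carbon-carbon contact was therefore expected to be the shorter of the two at the saddle point. The carbon that bears the methoxy group was thought to be able to carry developing positive character, so the forecaster expected the nitrogen-carbon contact to stay long. The forecaster also assumed that trading two pi bonds for two sigma bonds would release energy. With long contacts as well, the saddle point should in its view lie on the reactant side of the path.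

Now to the calculation, and to names for the two molecules: partner A is `C[C:6](C)=[N+:8]=[N-:5]`, which bears N5, C6 and N8, and partner B is `[CH2:9]=[C:3](C)OC`, which bears C3 and C9. On the course of the path, the path runs in one stage. The geometry of the saddle point comes next, one contact at a time. The optimised structure has C6-C9 at 2.23 Å at the transition state. The forecast of 2.15 Å for C6-C9 was 0.08 Å too short, which counts as a hit. For reference, the same contact ends as C6-C9 at 1.54 Å at the product end of the path. The other contact appears in the saddle-point structure as N5-C3 at 2.38 Å at the transition state. For the nitrogen-carbon distance, the forecast of 2.55 Å for N5-C3 was 0.17 Å too long. In the ring this contact settles as N5-C3 at 1.51 Å at the product end of the path.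

Distances say where the atoms are; how much bonding has developed is a separate question, and it needs a convention: by bond order is meant the Wiberg bond order in the IAO basis, by charge the IAO charge, at B3LYP-D3(BJ)/def2-SVP. By that measure C6-C9 has made 34% of its change in bond order at the transition state, and N5-C3 has made 26% of its change in bond order. Two of the bonds that are drawn as double in the starting molecules can be followed in the same way, and the analysis shows C6-N8 with a bond order of 1.27 and C9-C3 with a bond order of 1.53. Averaged over the new bonds, the two forming bonds have made 30% of their change in bond order on average. Regarding the position of the saddle point along the path, the blind forecast that the transition state would be early holds: the transition state is early.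

The flow of charge between the molecules is also available: partner A has given up 0.04 e of charge at the transition state. The frontier orbitals can be set beside it, where the gap from the HOMO of partner B to the LUMO of partner A at B3LYP-D3(BJ)/def2-SVP, 5.0 eV, is smaller than the gap from the HOMO of partner A to the LUMO of partner B at B3LYP-D3(BJ)/def2-SVP, 6.2 eV.

The energies remain, and they too need their convention stated once: energies are given in electronic energy with zero-point energy at ωB97M-V/def2-TZVP//B3LYP-D3(BJ)/def2-SVP in the gas phase, unless something else is named, and a barrier is counted from the complex of the two partners. The ring formation comes with a reaction energy of -35.6 kcal/mol in electronic energy with zero-point energy between the minima at the two ends of the path at ωB97M-V/def2-TZVP//B3LYP-D3(BJ)/def2-SVP in the gas phase. What it costs to bend each molecule into its shape at the saddle point is also at hand: the electronic distortion energy of partner B at B3LYP-D3(BJ)/def2-SVP in the gas phase, 11.7 kcal/mol, is smaller than that of partner A, 18.5 kcal/mol. The climb itself can be quoted with several functionals. One of the values is an 18.4 kcal/mol barrier in electronic energy with zero-point energy above the complex of the two partners at B3LYP-D3(BJ)/def2-SVP in the gas phase. Another is a 21.2 kcal/mol barrier in electronic energy with zero-point energy above the complex of the two partners at ωB97X-D/def2-SVP//B3LYP-D3(BJ)/def2-SVP in the gas phase. The reference value for this discussion is a 19.6 kcal/mol barrier in electronic energy with zero-point energy above the complex of the two partners at ωB97M-V/def2-TZVP//B3LYP-D3(BJ)/def2-SVP in the gas phase. Against that value, the blind forecast of 17.0 kcal/mol for the barrier in electronic energy with zero-point energy above the complex of the two partners at ωB97M-V/def2-TZVP//B3LYP-D3(BJ)/def2-SVP in the gas phase was 2.6 kcal/mol too low.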